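`CO[CH2:3][C:6][Cl:4]`

The bond to be made is H3-C6 and the bond to be broken is H3-C3, in `CO[CH2:3][C:6][Cl:4]>>CO/[CH:3]=[CH:6]/[Cl:4]`. As drawn, from left to right, this step is a 1,2-shift of hydrogen in a singlet carbene.

What is the reactant? In `CO[CH2:3][C:6][Cl:4]` the heavy atoms form an open chain: a methyl group, the methoxy oxygen, C3, C6 and Cl4. The chain holds no ring. C6 is the carbene carbon: as drawn it has two bonds, one to C3 and one to Cl4, and it carries no hydrogen. C3 has four bonds: to the methoxy oxygen, to C6, to H3, and to a second hydrogen that has no label.

What sits at the two reacting carbons? C3 bears the methoxy group through its oxygen, and C6 bears the chlorine atom Cl4. The methyl group, the methoxy oxygen and the unnamed hydrogen keep the same attachments on both sides of the arrow. C6-Cl4 is drawn as a single bond on both sides.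

Where does the hydrogen go? H3 leaves C3 and arrives at C6, the carbon directly bonded to C3. One bond forms and one breaks, both to the same hydrogen, and no heavy atom changes its partners.

What is new in the product? In `CO/[CH:3]=[CH:6]/[Cl:4]`, C3-C6 has risen to a double bond and H3-C6 is a new bond. C3 now bears the methoxy group and one hydrogen; C6 bears Cl4 and the former H3.

Electronic energies in the gas phase, barriers from the reactant at its lowest located minimum; both levels on geometries from B3LYP-D3(BJ)/def2-SVP. The barrier of this step: 4.8 kcal/mol at B3LYP/def2-SVP; 5.2 kcal/mol at B3LYP-D3(BJ)/def2-SVP; the move, +0.4 kcal/mol. Of its class 117 steps are computed alike: for them that move has a median of +0.3 kcal/mol, and eight of ten lie between 0.0 kcal/mol and +1.3 kcal/mol: this step lies inside that span. The class's median move, +0.3 kcal/mol, is small: what counts on a next step of this class computed alike is the allowance: the barrier at B3LYP/def2-SVP with the median added came within 1.0 kcal/mol of the barrier at B3LYP-D3(BJ)/def2-SVP in eight of ten or more of these steps. For this step too the sum came within the allowance: 5.1 kcal/mol, 0.1 kcal/mol from its barrier at B3LYP-D3(BJ)/def2-SVP; without the median added the miss is 0.4 kcal/mol; this step is itself among the 117 steps counted.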